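Two bonds have to form and two have to break in `[NH:3]=[NH:5].C/[N:7]=[CH:4]/c1cccc(Cl)c1>>C[NH:7][CH2:4]c1cccc(Cl)c1.[N:3]#[N:5]`. H3-C4 and H5-N7 form. H3-N3 and N5-H5 break. Let me read the partners one at a time. In `[NH:3]=[NH:5]` I see two nitrogens, N3 and N5, joined by a double bond, each with one hydrogen. H3 is bonded to N3 and H5 to N5. In `C/[N:7]=[CH:4]/c1cccc(Cl)c1` the double bond runs between N7 and C4. N7 carries a methyl group. C4 carries one hydrogen and a benzene ring with a chlorine on it. So H3 has to travel from N3 to C4, and H5 from N5 to N7. C4-N7 drops to a single bond. N3-N5 rises to a triple bond. Both hydrogens end up in `C[NH:7][CH2:4]c1cccc(Cl)c1`, the former H3 on C4 and the former H5 on N7.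

As drawn, from left to right, this step is a transfer of two hydrogens from cis-diimide to an imine.

Two things remain open for me: where the transition state lies, and how the bonds move relative to one another. I fix my terms now. Barriers are counted from the complex of the two partners; unless something else is named they are given in electronic energy, in the gas phase, at B3LYP-D3(BJ)/def2-SVP. The bond orders are of Wiberg's kind, in the IAO basis and the charges are IAO charges.

I start at the reactant end of the stretch and read H3 and H5 with their four bonds. In the calculation, at 2% of the stretch of the path in which the bonds change the electronic energy at B3LYP-D3(BJ)/def2-SVP in the gas phase is 1.2 kcal/mol above the complex of the two partners, with H3-C4 at 1.98 Å (bond order 0.07), H5-N7 at 1.72 Å (0.13), H3-N3 at 1.07 Å (0.84), N5-H5 at 1.08 Å (0.78).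

Where does the transition state lie? The transition state comes at 37% of the stretch of the path in which the bonds change. The climb to it comes out as a 3.3 kcal/mol barrier in electronic energy above the complex of the two partners at B3LYP-D3(BJ)/def2-SVP in the gas phase. Beside that stands a 9.2 kcal/mol barrier in electronic energy above the complex of the two partners at ωB97M-V/def2-TZVP//B3LYP-D3(BJ)/def2-SVP in the gas phase.

How far have the bonds moved there? The four forming and breaking bonds have made 24% of their change in bond order at the transition state, on average: by that measure (under 40% early, over 60% late) it is early; where it lies on the way, in per cent of the stretch, is another measure.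

Now H3 alone. It is the atom shared by H3-N3 and H3-C4. Do those two bonds change together, or one after the other? Along the path H3-N3 and H3-C4 change together.

H5 is the other atom in motion, shared by N5-H5 and H5-N7. Where along the stretch does each of these reach half of its change? N5-H5 reaches half of its change at 44% of the stretch of the path in which the bonds change, and H5-N7 reaches half of its change at 44% of that stretch.

I go on to the two new bonds, H3-C4 and H5-N7. Then at 76% of the stretch of the path in which the bonds change the electronic energy at B3LYP-D3(BJ)/def2-SVP in the gas phase is 36.7 kcal/mol below the complex of the two partners, with H3-C4 at 1.12 Å (bond order 0.81), H5-N7 at 1.02 Å (0.82), H3-N3 at 1.70 Å (0.10), N5-H5 at 1.68 Å (0.09).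

The point at 76% of that stretch is not the path's end: its energy stands 23.7 kcal/mol above the minimum at the product end of the path. The step has a reaction energy in electronic energy between the minima at the two ends of the path at B3LYP-D3(BJ)/def2-SVP in the gas phase that comes to -60.4 kcal/mol. For steps of this kind the more reliable ωB97M-V/def2-TZVP puts the reaction energy about 7 kcal/mol lower than B3LYP-D3(BJ)/def2-SVP does, which would make it about -67 kcal/mol for this step.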